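Read as drawn, `CC[C:9](C)=[N+:6]=[N-:4].C[C:2]#[C:7]C(F)F>>CC[C@@:9]1(C)[N:6]=[N:4][C:7](C(F)F)=[C:2]1C` has a methyl and an ethyl group on the diazo carbon C9, a methyl group on the alkyne carbon C2 and a difluoromethyl group on the alkyne carbon C7. As drawn, from left to right, this step is a 1,3-dipolar cycloaddition of a diazo compound to an alkyne. Two bonds form, C9-C2 and N4-C7, while C9-N6 drops to a single bond and C2-C7 drops to a double bond. The product holds a five-membered ring made of C9, N6, N4, C7 and C2, and C9 keeps both of its alkyl groups.

From these structures the forecaster reasoned that the two alkyl groups would make C9 nucleophilic. The difluoromethyl group was thought to lower the empty orbital of the alkyne. The forecaster argued that substitution on both partners would add to the climb. The withdrawing group and the electron-rich dipole should take some of it back. The forecaster judged that counting from the complex would add to the climb as well. For the overall change the forecaster reasoned that two pi bonds would be traded for two new single bonds. A strongly exothermic step should result, though closing the ring and forming a quaternary carbon should cost something.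

How high, then, does the saddle point lie? Energies are given in electronic energy at ωB97M-V/def2-TZVP//B3LYP-D3(BJ)/def2-SVP in the gas phase and a barrier is counted from the complex of the two partners, unless something else is named. The calculation gives a barrier that comes to 15.9 kcal/mol in electronic energy above the complex of the two partners at ωB97M-V/def2-TZVP//B3LYP-D3(BJ)/def2-SVP in the gas phase. The blind forecast of 17.0 kcal/mol for the barrier in electronic energy above the complex of the two partners at ωB97M-V/def2-TZVP//B3LYP-D3(BJ)/def2-SVP in the gas phase came out 1.1 kcal/mol too high, which counts as a hit.

That figure is one of several for the same saddle point, and the kind of energy is the first thing to vary. The vibrational ground state brings in a barrier that comes to 16.3 kcal/mol in electronic energy with zero-point energy above the complex of the two partners at ωB97M-V/def2-TZVP//B3LYP-D3(BJ)/def2-SVP in the gas phase. The barrier, counted from the complex of the two partners, moves by 0.4 kcal/mol when electronic energy with zero-point energy takes the place of electronic energy at B3LYP-D3(BJ)/def2-SVP in the gas phase: the two values count as about the same.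

The enthalpy of activation is the difference in enthalpy between the saddle point and the starting minimum, which takes in the vibrational ground state and the thermal energy of each structure. Next comes a barrier that comes to 15.1 kcal/mol in enthalpy above the complex of the two partners at ωB97M-V/def2-TZVP//B3LYP-D3(BJ)/def2-SVP in the gas phase. The barrier, counted from the complex of the two partners, moves by 0.8 kcal/mol when enthalpy takes the place of electronic energy at B3LYP-D3(BJ)/def2-SVP in the gas phase: the two values count as about the same.

The step to free energy brings a barrier that comes to 19.5 kcal/mol in free energy (harmonic, 1 atm) above the complex of the two partners at ωB97M-V/def2-TZVP//B3LYP-D3(BJ)/def2-SVP in the gas phase. The barrier, counted from the complex of the two partners, rises by 3.6 kcal/mol when free energy (harmonic, 1 atm) takes the place of electronic energy at B3LYP-D3(BJ)/def2-SVP in the gas phase. A separate treatment of the low modes yields a barrier that comes to 18.0 kcal/mol in free energy (low modes after Grimme, 1 atm) above the complex of the two partners at ωB97M-V/def2-TZVP//B3LYP-D3(BJ)/def2-SVP in the gas phase. The barrier, counted from the complex of the two partners, rises by 2.1 kcal/mol when free energy (low modes after Grimme, 1 atm) takes the place of electronic energy at B3LYP-D3(BJ)/def2-SVP in the gas phase. The other standard state remains, and there the computed values are a barrier that comes to 19.5 kcal/mol in free energy (harmonic, 1 M) above the complex of the two partners at ωB97M-V/def2-TZVP//B3LYP-D3(BJ)/def2-SVP in the gas phase and a barrier that comes to 18.0 kcal/mol in free energy (low modes after Grimme, 1 M) above the complex of the two partners at ωB97M-V/def2-TZVP//B3LYP-D3(BJ)/def2-SVP in the gas phase.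

The level of theory can be varied as well, while the geometries stay as they are. One set of structures, the saddle point and the minima on both sides as optimised at B3LYP-D3(BJ)/def2-SVP, gives a barrier in electronic energy above the complex of the two partners in the gas phase of 15.6 kcal/mol at B3LYP-D3(BJ)/def2-SVP, 16.5 kcal/mol at M06-2X/6-31G(d), 14.1 kcal/mol at PBE0-D3(BJ)/def2-TZVP and 15.9 kcal/mol at ωB97M-V/def2-TZVP. Going from B3LYP-D3(BJ)/def2-SVP to M06-2X/6-31G(d)//B3LYP-D3(BJ)/def2-SVP, in electronic energy in the gas phase, moves the barrier, counted from the complex of the two partners, by 0.9 kcal/mol: the two values count as about the same. Going from B3LYP-D3(BJ)/def2-SVP to PBE0-D3(BJ)/def2-TZVP//B3LYP-D3(BJ)/def2-SVP, in electronic energy in the gas phase, lowers the barrier, counted from the complex of the two partners, by 1.5 kcal/mol.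

Beyond the saddle point the path leads to the ring `CC[C@@]1(C)N=NC(C(F)F)=C1C`. The calculation reaches a reaction energy of -57.1 kcal/mol in electronic energy between the minima at the two ends of the path at ωB97M-V/def2-TZVP//B3LYP-D3(BJ)/def2-SVP in the gas phase. The blind forecast of -37.0 kcal/mol for the reaction energy in electronic energy between the minima at the two ends of the path at ωB97M-V/def2-TZVP//B3LYP-D3(BJ)/def2-SVP in the gas phase came out 20.1 kcal/mol too high. The geometry's own level has a reaction energy of -51.4 kcal/mol in electronic energy between the minima at the two ends of the path at B3LYP-D3(BJ)/def2-SVP in the gas phase.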